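I start with what is drawn. My reactant is `C[C:7](=O)[O:3][N-:8][C:4](=[O:9])[c:1]1ccccc1Cl`, an anion. The negative charge sits on N8. N8 has two neighbours. On one side is O3, and O3 carries the acetyl group through C7. On the other side is C4, a carbonyl carbon bearing O9. C4 is also joined to C1 of a benzene ring, and the ring carbon next to C1 carries chlorine.

Now the whole step as drawn: `C[C:7](=O)[O:3][N-:8][C:4](=[O:9])[c:1]1ccccc1Cl>>C[C:7](=O)[O-:3].Clc1cccc[c:1]1[N:8]=[C:4]=[O:9]`.

As drawn, from left to right, this step is a Lossen rearrangement of an O-acyl hydroxamate anion to an isocyanate and a carboxylate ion.

What has to change? C1-N8 forms. C1-C4 breaks. N8-O3 breaks. That moves the ring from C4 onto N8, and O3 leaves with the acetyl group as acetate. C4-N8 rises to a double bond. I have the connectivity settled.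

What should the climb cost? The forecaster reasoned that the weak N8-O3 bond was primed to break. It pictured all the bond changes in one transition state. It expected the acetate to be a good leaving group. It thought the nitrogen anion would push the migration along. And the energy of the whole step? The forecaster expected the reaction to run downhill. It reasoned that a weak nitrogen-oxygen single bond would be traded for the strong cumulated bonds of the isocyanate. It also thought the charge would move onto a well-stabilised carboxylate.

I need a convention before I need a number. Barriers are counted from the reactant at its lowest located minimum; unless something else is named they are given in electronic energy, in a conductor-like polarizable continuum model of water, at ωB97M-V/def2-TZVP//B3LYP-D3(BJ)/ma-def2-SVP (with p functions on hydrogen); the geometries were optimised in that medium too.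

So, the height. The step has a barrier in electronic energy above the reactant at its lowest located minimum at ωB97M-V/def2-TZVP//B3LYP-D3(BJ)/ma-def2-SVP (with p functions on hydrogen) in a conductor-like polarizable continuum model of water that comes to 29.9 kcal/mol. The blind forecast of 24.0 kcal/mol for the barrier in electronic energy above the reactant at its lowest located minimum at ωB97M-V/def2-TZVP//B3LYP-D3(BJ)/ma-def2-SVP (with p functions on hydrogen) in a conductor-like polarizable continuum model of water was 5.9 kcal/mol too low.

Where else can I count from? I take the end of the path itself. That zero gives a barrier in electronic energy above the minimum at the reactant end of the path at ωB97M-V/def2-TZVP//B3LYP-D3(BJ)/ma-def2-SVP (with p functions on hydrogen) in a conductor-like polarizable continuum model of water that comes to 29.9 kcal/mol.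

Next I keep the structures and swap the functional. The barrier in electronic energy above the reactant at its lowest located minimum in a conductor-like polarizable continuum model of water, always with the saddle point and the minima on both sides as optimised at B3LYP-D3(BJ)/ma-def2-SVP (with p functions on hydrogen), comes to 26.2 kcal/mol at B3LYP-D3(BJ)/ma-def2-SVP (with p functions on hydrogen), 30.7 kcal/mol at M06-2X/def2-TZVP, 29.0 kcal/mol at ωB97X-D/def2-TZVP and 29.9 kcal/mol at ωB97M-V/def2-TZVP.

Then the surroundings. Going from the gas phase to a conductor-like polarizable continuum model of dichloromethane at B3LYP-D3(BJ)/ma-def2-SVP (with p functions on hydrogen), both on the geometries optimised in a conductor-like polarizable continuum model of water, in electronic energy, lowers the barrier, counted from the reactant at its lowest located minimum, by 2.2 kcal/mol. I swap the medium once more. Going from the gas phase to a conductor-like polarizable continuum model of acetonitrile at B3LYP-D3(BJ)/ma-def2-SVP (with p functions on hydrogen), both on the geometries optimised in a conductor-like polarizable continuum model of water, in electronic energy, lowers the barrier, counted from the reactant at its lowest located minimum, by 2.7 kcal/mol. One more swap finishes the series. Going from the gas phase to a conductor-like polarizable continuum model of water at B3LYP-D3(BJ)/ma-def2-SVP (with p functions on hydrogen), both on the geometries optimised in a conductor-like polarizable continuum model of water, in electronic energy, lowers the barrier, counted from the reactant at its lowest located minimum, by 2.8 kcal/mol.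

Now I follow the step to its end. The path ends with a -31.1 kcal/mol reaction energy in electronic energy between the minima at the two ends of the path at ωB97M-V/def2-TZVP//B3LYP-D3(BJ)/ma-def2-SVP (with p functions on hydrogen) in a conductor-like polarizable continuum model of water. I also note a -36.5 kcal/mol reaction energy in electronic energy between the minima at the two ends of the path at B3LYP-D3(BJ)/ma-def2-SVP (with p functions on hydrogen) in a conductor-like polarizable continuum model of water. The step also carries a -26.8 kcal/mol reaction energy in electronic energy between the separate, relaxed molecules of the two sides at ωB97M-V/def2-TZVP//B3LYP-D3(BJ)/ma-def2-SVP (with p functions on hydrogen) in a conductor-like polarizable continuum model of water. The blind forecast of -30.0 kcal/mol for the reaction energy in electronic energy between the separate, relaxed molecules of the two sides at ωB97M-V/def2-TZVP//B3LYP-D3(BJ)/ma-def2-SVP (with p functions on hydrogen) in a conductor-like polarizable continuum model of water was 3.2 kcal/mol too low.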